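`C/[N:3]=[CH:8]\N.N[NH:2][CH:6]=O`

C8-N2 has to form, N3-C6 has to form and N2-C6 has to break in `C/[N:3]=[CH:8]\N.N[NH:2][CH:6]=O>>C[N:3]([CH:6]=O)[C@H:8](N)[NH:2]N`. What changes in this step is this: two carbon-nitrogen bonds form, a carbon-nitrogen bond breaks and a carbon-nitrogen double bond becomes a single bond; the class of this step holds steps that start from two molecules, taken from a public data set and computed anew, that share one pattern of such changes with it. For the class it counts which bonds change and which of them share an atom, nothing else in the molecules; no member has more than 10 non-hydrogen atoms.

What are the two molecules? One is an amidine. Its N3 bears a methyl group and a double bond to C8, and C8 bears an amino group and one hydrogen. The other is a formyl hydrazine. Its N2 bears an amino group, one hydrogen and C6, and C6 is the formyl carbon, with a doubly bonded oxygen and one hydrogen.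

Which atom takes which partner? N2 of the hydrazine bonds to C8 of the amidine, and N3 of the amidine bonds to the formyl carbon. C8-N3 drops to a single bond. At the saddle point the reacting atoms C8, N2, C6 and N3 form a ring of four atoms.

What is new in the product? Two molecules have given one. C8 now bears N2, N3, the amino group and one hydrogen, and the drawing gives this carbon a defined configuration. N3 now bears C8, the methyl group and the formyl group through three single bonds. N2 now bears C8 where it bore C6.

In this class two molecules meet at the saddle point; its barriers here are measured from the separated molecules, at B3LYP-D3(BJ)/def2-SVP, on that level's own geometries and harmonic frequencies, each gas ideal at 1 atm, 298.15 K. A Gibbs free energy of activation adds to the electronic barrier the changes in zero-point energy, thermal enthalpy and, times minus the temperature, entropy. The electronic barrier of this step, 37.9 kcal/mol, becomes 52.6 kcal/mol in free energy: the correction amounts to +14.7 kcal/mol. The entropy term alone comes to +14.2 kcal/mol: at the saddle point two molecules move as one unit, and free motion has turned into vibration. Among 102 steps of this class the correction runs from +12.0 kcal/mol to +15.1 kcal/mol in four cases of five, with +13.9 kcal/mol as its median; the step told here lies inside that range. A margin of 1.9 kcal/mol around the electronic barrier plus 13.9 kcal/mol took in at least four in five of these steps: keep it for a further step. For this step the sum is 51.8 kcal/mol, the computed barrier 52.6 kcal/mol: a gap of 0.8 kcal/mol, inside the margin.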